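Start at the reactant end of the path, where every bond still stands as drawn on the left: `CCC(=O)[N-:7][N+:4](C)=[CH2:3].C[C:1]#[C:9]C=O>>CCC(=O)[N:7]1[N:4](C)[CH2:3][C:9](C=O)=[C:1]1C`. The azomethine imine `[CH2:3]=[N+:4](C)[N-:7]C(=O)CC` carries a negative charge on N7, which also bears the propanoyl group, and a positive charge on N4, which bears a methyl group and is double-bonded to the methylene carbon C3. The alkyne `C[C:1]#[C:9]C=O` has a methyl group on C1 and an aldehyde group on C9, and a triple bond joins these two carbons.

The step drawn here, read from left to right, is a 1,3-dipolar cycloaddition of an azomethine imine to an alkyne.

Comparing the two sides of the drawing, two bonds form, C3-C9 and N7-C1. C3-N4 drops to a single bond, and C9-C1, a triple bond on the left, is a double bond on the right. The product `CCC(=O)[N:7]1[C:1](C)=[C:9](C=O)[CH2:3][N:4]1C` holds a five-membered ring with two neighbouring nitrogens. In that ring C3 remains a methylene carbon, bonded to N4 and C9, C9 keeps the aldehyde group, and C1 keeps its methyl group and is bonded to N7, which still carries the propanoyl group.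

Read as a plan for making that ring, the drawing tells me which atoms end up joined. What it leaves open is the height of the climb and the sequence of the two new bonds. For the numbers that follow, energies are given in electronic energy at B3LYP-D3(BJ)/def2-SVP in the gas phase and a barrier is counted from the complex of the two partners, unless something else is named. Likewise, by bond order is meant the Wiberg bond order in the IAO basis, by charge the IAO charge. The path has a single stage.

How high is the barrier to this step? The calculation gives a barrier of 11.6 kcal/mol at B3LYP-D3(BJ)/def2-SVP in the gas phase, in electronic energy, above the complex of the two partners. Right beside it stands a barrier of 14.8 kcal/mol at ωB97M-V/def2-TZVP//B3LYP-D3(BJ)/def2-SVP in the gas phase, in electronic energy, above the complex of the two partners.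

Where on the path does the transition state lie? In the calculation, the transition state is reached at 32% of the stretch of the path in which the bonds change. The two forming bonds have made 25% of their change in bond order at the transition state, on average: by that measure (under 40% early, over 60% late) it is early; where it lies on the way, in per cent of the stretch, is another measure.

Do the two new bonds change together or one after the other? Along the path C3-C9 changes before N7-C1. C3-C9 has made half of its change by 41% of the stretch of the path in which the bonds change, and N7-C1 has made half of its change by 65% of that stretch.

Look then at C3-C9 and N7-C1 at a point beyond the transition state. 49% of the way along the stretch of the path in which the bonds change, the electronic energy at B3LYP-D3(BJ)/def2-SVP in the gas phase lies 5.8 kcal/mol above the complex of the two partners; C3-C9 measures 1.82 Å (bond order 0.67), N7-C1 measures 2.29 Å (0.39).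

Stay with the atom pairs C3, C9 and N7, C1 at the next point. 98% of the way along that stretch, the energy lies at -38.1 kcal/mol; C3-C9 measures 1.52 Å (bond order 0.98), N7-C1 measures 1.55 Å (1.01).

The point at 98% of that stretch is not the path's end: its energy stands 19.5 kcal/mol above the minimum at the product end of the path. The step as a whole carries a -57.6 kcal/mol reaction energy at B3LYP-D3(BJ)/def2-SVP in the gas phase, in electronic energy, between the minima at the two ends of the path.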